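`C(N1CCN(CCCNc2c(OC[CH:3]=[CH2:7])[c:4]cc(c2)C)CC1)(c1ccc(cc1)F)c1ccc(F)cc1`

How far apart are C7 and C4 at the top of the climb, and how high is that climb? I write the step down: `C(N1CCN(CCCNc2c(OC[CH:3]=[CH2:7])[c:4]cc(c2)C)CC1)(c1ccc(cc1)F)c1ccc(F)cc1>>C(CNc1cc(C)c[c:4]2[CH2:7][CH:3]COc12)CN1CCN(C(c2ccc(F)cc2)c2ccc(F)cc2)CC1`. Read left to right, the step is a six-membered ring closure by an aryl radical onto an allyl group. Now I read the atoms. C4 is the radical carbon in the benzene ring. Its neighbour in the ring carries the oxygen. From that oxygen runs a methylene group, then C3, then C7, the terminal carbon of the double bond. The amino side chain sits on the next ring carbon beyond the oxygen, and a methyl group sits on the ring too. Neither stands on a reacting atom. I commit to the bond changes. C7-C4 forms. C7-C3 becomes a single bond. In the product, C3 carries the radical. The drawing tells me nothing more, and two questions stay open. How long is the forming bond at the transition state? How much has C7-C3 changed there? I take the forming bond: the computation gives C7-C4 measuring 2.33 Å at the saddle point, against C7-C4 measuring 1.51 Å at the end of the path. For the double bond of the reactant I line up three lengths: C7-C3 measuring 1.32 Å at the path's reactant end, C7-C3 measuring 1.34 Å at the transition state and C7-C3 measuring 1.48 Å at the path's end. That is the geometry. Now the cost. A neural network potential named OrbMol v2 gave the geometries and energies. My convention: the scale is gas-phase free energy (1 atm, 298 K, low modes treated after Grimme), from the starting minimum. How high is the climb? I get a barrier of 8.7 kcal/mol. Where does the step finish? It carries a -36.8 kcal/mol reaction energy, from start to end of the path. The path started from a single initial conformer. The potential mimics ωB97M-V in def2-TZVPD.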